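`FC(F)(F)c1cccc(/[CH:5]=[CH:9]/[CH2:4][B:1](Cl)Cl)c1`

The bond to be made is B1-C5 and the bond to be broken is B1-C4, in the step `FC(F)(F)c1cccc(/[CH:5]=[CH:9]/[CH2:4][B:1](Cl)Cl)c1>>FC(F)(F)c1cccc([C@@H:5]([CH:9]=[CH2:4])[B:1](Cl)Cl)c1`. As drawn, from left to right, this step is a 1,3-borotropic shift of an allylboron compound.

Read from the structures, boron keeps its two chlorine atoms on both sides of the arrow and changes only its carbon partner: on the left it stands on the methylene carbon C4, on the right on C5, the carbon that bears the aryl ring. That ring, with its trifluoromethyl group, is drawn alike on both sides. The chain that links the two boron positions has three carbons, with C9 in the middle. The double bond shifts within this chain: C9-C5 drops to a single bond, and C4-C9 rises to a double bond, which leaves C4 as the terminal carbon of a vinyl group. C5, an alkene carbon on the left, carries four different substituents on the right: hydrogen, the aryl ring, the vinyl group and boron.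

How high does the saddle point between these two structures lie? From which minimum is that height counted? How does the figure move when the same geometries are taken to other levels of theory? And where does the step end relative to its start?

Any figure for the height needs its terms stated. For this discussion, what follows is electronic energy at ωB97M-V/def2-TZVP on geometries from B3LYP-D3(BJ)/def2-SVP in the gas phase wherever nothing else is named, with each barrier counted from the reactant at its lowest located minimum. On that footing the calculation places the saddle point at a barrier of 22.6 kcal/mol in electronic energy above the reactant at its lowest located minimum at ωB97M-V/def2-TZVP//B3LYP-D3(BJ)/def2-SVP in the gas phase.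

The reactant here is one molecule, with no partner to be separated from. The same saddle point also has a barrier of 22.6 kcal/mol in electronic energy above the minimum at the reactant end of the path at ωB97M-V/def2-TZVP//B3LYP-D3(BJ)/def2-SVP in the gas phase.

The next question concerns the method applied to fixed geometries. On the geometries optimised at B3LYP-D3(BJ)/def2-SVP, the saddle point's and those of the minima on both sides, the barrier in electronic energy above the reactant at its lowest located minimum in the gas phase comes to 26.1 kcal/mol at B3LYP-D3(BJ)/def2-SVP, 28.5 kcal/mol at B3LYP/6-31G(d), 21.0 kcal/mol at M06-2X/6-311+G(d,p), 20.2 kcal/mol at M06-2X/6-31G(d) and 22.6 kcal/mol at ωB97M-V/def2-TZVP. Three of these figures can also be read against the level on which the geometries were optimised. Set against B3LYP-D3(BJ)/def2-SVP, B3LYP/6-31G(d)//B3LYP-D3(BJ)/def2-SVP raises the barrier, counted from the reactant at its lowest located minimum, by 2.4 kcal/mol, both in electronic energy in the gas phase. Of the remaining two, set against B3LYP-D3(BJ)/def2-SVP, M06-2X/6-311+G(d,p)//B3LYP-D3(BJ)/def2-SVP lowers the barrier, counted from the reactant at its lowest located minimum, by 5.1 kcal/mol, both in electronic energy in the gas phase. The last comparison runs the same way: set against B3LYP-D3(BJ)/def2-SVP, M06-2X/6-31G(d)//B3LYP-D3(BJ)/def2-SVP lowers the barrier, counted from the reactant at its lowest located minimum, by 5.9 kcal/mol, both in electronic energy in the gas phase.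

That leaves the end of the path. The step carries a reaction energy of 6.2 kcal/mol in electronic energy between the minima at the two ends of the path at B3LYP-D3(BJ)/def2-SVP in the gas phase. The same step carries a reaction energy of 4.6 kcal/mol in electronic energy between the minima at the two ends of the path at ωB97M-V/def2-TZVP//B3LYP-D3(BJ)/def2-SVP in the gas phase.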